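`C[C:2](C)=[C:8]=O.COC[C:1]#[CH:4]>>COC[C:1]1=[CH:4][C:8](=O)[C:2]1(C)C`

`C[C:2](C)=[C:8]=O.Cl[C:1]#[CH:4]>>C[C:2]1(C)[C:8](=O)[CH:4]=[C:1]1Cl`

As drawn, from left to right, either reaction is a [2+2] cycloaddition of a ketene with an alkyne to a cyclobutenone.

The single change between the two structures is the group on C1: a methoxymethyl group in the methoxymethyl member, a chlorine atom in the chloro member. The ketene is the same molecule in both members: C2 carries two methyl groups and is double-bonded to C8, which is double-bonded to oxygen. The alkyne is terminal, with a triple bond C4-C1 and one hydrogen on C4. In the methoxymethyl member a methylene carbon joins C1 to the ether oxygen, which bears a methyl group; in the chloro member the chlorine is bonded to C1 directly. In both reactions C2-C1 forms and C8-C4 forms, and no bond breaks. C2-C8 drops to a single bond, and C4-C1 drops to a double bond. The changed group thus stands on an atom of a new bond: C1, the partner of C2. The ring of each product has four carbons and one double bond. It runs from C1 to C2, on to C8, on to C4 and back to C1; C2 keeps both methyl groups, C8 is a ketone carbon and C4 keeps its hydrogen.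

Every barrier below is an electronic energy at B3LYP-D3(BJ)/def2-SVP; either member's barrier starts from the separated molecules; one set of geometries, from the gas phase, serves both media; two barriers that lie 1.0 kcal/mol or less apart count as too close to call. The barriers in the gas phase are 17.8 kcal/mol for the methoxymethyl member and 21.0 kcal/mol for the chloro member, a gap of 3.2 kcal/mol with the methoxymethyl member as the lower. In a conductor-like polarizable continuum model of toluene the calculation gives 16.9 kcal/mol for the methoxymethyl member and 20.0 kcal/mol for the chloro member; between the two lies a gap of 3.1 kcal/mol, the methoxymethyl member being the lower. The methoxymethyl member's barrier moves by -0.9 kcal/mol from the gas phase to the conductor-like model of toluene, the chloro member's by -1.0 kcal/mol; taken as the chloro member's barrier less the methoxymethyl member's, the gap is +3.2 kcal/mol in the gas phase and +3.1 kcal/mol in the conductor-like model of toluene, a move of 0.1 kcal/mol. Among 60 counted pairs that 53 reactions of the class form, a gap moves by 0.3 kcal/mol in the median where a barrier moves by 0.9 kcal/mol (sizes alone), and by 0.8 kcal/mol or less in eight pairs of ten; of the 50 pairs whose gap is called in the gas phase, the order is kept in the conductor-like model of toluene by 49, turned round by none and too close to call for 1; the count holds this pair too. With a further pair of the class in view, what the gap is in the gas phase serves as the estimate in the conductor-like model of toluene, and 0.8 kcal/mol is what eight of ten keep within; the barriers themselves move at least twice as far: 0.9 kcal/mol in the median against 0.3 kcal/mol; what is counted is how the change of medium carries through a pair, not the error of the continuum model. The gap of this pair moves by 0.1 kcal/mol, which lies within the 0.8 kcal/mol of eight in ten; the pair's order holds: the methoxymethyl member has the lower barrier in the gas phase and in the conductor-like model of toluene.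

How often such an estimate holds was counted on some computed cases of the class; for further cases it may hold less often.

Outside that comparison, on the same geometries, the more reliable ωB97M-V/def2-TZVP gives gas-phase barriers of 25.5 kcal/mol for the methoxymethyl member and 29.7 kcal/mol for the chloro member.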